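What has to happen to the bonds in `[CH2:2]=[S+:1][O-:3].C[C:5]#[C:4]c1cc(F)cc(F)c1>>C[C:5]1=[C:4](c2cc(F)cc(F)c2)[O:3][S:1][CH2:2]1`, and what can we say about its barrier?

Two bonds have to be made, C2-C5 and O3-C4. The step drawn here, read from left to right, is a 1,3-dipolar cycloaddition of a sulfine (a thiocarbonyl oxide) to an alkyne. Take the sulfine: C2 is a methylene carbon, double-bonded to S1, and S1 carries the formal positive charge and a single bond to O3, which carries the formal negative charge. In the alkyne, C4 and C5 are joined by the triple bond; C5 bears a methyl group, and C4 bears a phenyl ring with fluorine on both meta positions. The methylene carbon C2 attaches to the methyl-bearing C5, and the oxygen O3 attaches to the aryl-bearing C4. C2-S1 drops to a single bond, and C5-C4 becomes a double bond. What is new in the product is a five-membered ring that contains sulfur and oxygen side by side and a carbon-carbon double bond, with no formal charges left.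

Barriers from the complex of the two partners, in electronic energy, in the gas phase, on geometries optimised at B3LYP-D3(BJ)/def2-SVP. From B3LYP/def2-SVP to B3LYP-D3(BJ)/def2-SVP this step's barrier goes from 22.3 kcal/mol to 20.1 kcal/mol: by -2.2 kcal/mol. That move has a median of -2.9 kcal/mol in its class (50 steps computed alike) and runs from -4.0 kcal/mol to -1.4 kcal/mol in eight of ten: this step lies inside that span. What carries over to a next step computed alike is the barrier at B3LYP/def2-SVP plus the class's median, with an allowance of 1.5 kcal/mol, as an estimate of the barrier at B3LYP-D3(BJ)/def2-SVP: in the class itself that held for eight of ten or more of the steps. If nothing is added, this step's barrier at B3LYP/def2-SVP is 2.2 kcal/mol off the one at B3LYP-D3(BJ)/def2-SVP; adding the median gives 19.4 kcal/mol and leaves 0.7 kcal/mol: within the allowance. The 50 steps counted include this step.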